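A forecaster working blind had the structures, the list of bonds that change, the level and the medium; it had no energy, no length and no bond order from the calculation. The step it looked at is drawn as `C[S@:7](=[O:3])[S:5][CH2:6]CC#N>>C[S:7][OH:3].N#CC[CH:6]=[S:5]`. The step drawn here, read from left to right, is a syn elimination of a thiosulfinate over five centres, giving a thiocarbonyl compound and a sulfenic acid. In the reactant, S7 carries a methyl group, the doubly bonded O3 and S5, and S5 is joined to C6. C6 bears H6, a second hydrogen and a methylene group that leads to the cyano group. H6-O3 forms, H6-C6 breaks and S5-S7 breaks. C6-S5 rises to a double bond and S7-O3 drops to a single bond. The reacting atoms are O3, H6, C6, S5 and S7, and at the transition state they form a ring of five atoms.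

The forecaster pictured H6 moving as a proton toward the basic oxygen O3. The forecaster reasoned that the sulfur-sulfur bond was long and weak beside a carbon-sulfur bond. That weakness should make this step easier than the related elimination with a carbon chain in place of the leaving sulfur. The forecaster expected a soft, polarizable leaving sulfur to carry the developing negative charge well. The cyano group should withdraw inductively and make H6 a little more acidic, which should shave a small amount off the barrier. The forecaster argued that the methyl group on S7 was a spectator. The transfer of H6 should be partway done at the transition state, with H6-O3 still beyond its final length. S5-S7 should be clearly stretched and breaking, with the bond still present. With both coordinates partway along, the forecaster concluded that the transition state should be central.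

Unless the sentence names something else, read every energy as electronic energy at ωB97M-V/def2-TZVP on geometries from B3LYP-D3(BJ)/def2-SVP in the gas phase and every barrier as measured from the minimum at the reactant end of the path. For the climb out of `C[S@](=O)SCCC#N`, the calculation gives a barrier of 26.1 kcal/mol above the minimum at the reactant end of the path, in electronic energy at ωB97M-V/def2-TZVP//B3LYP-D3(BJ)/def2-SVP in the gas phase. The blind forecast of 28.0 kcal/mol for the barrier in electronic energy above the minimum at the reactant end of the path at ωB97M-V/def2-TZVP//B3LYP-D3(BJ)/def2-SVP in the gas phase proved 1.9 kcal/mol too high, which counts as a hit. The step as a whole comes with a reaction energy that comes to 20.0 kcal/mol between the minima at the two ends of the path, in electronic energy at ωB97M-V/def2-TZVP//B3LYP-D3(BJ)/def2-SVP in the gas phase.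

The hydrogen transfer ends with H6-O3 measuring 0.99 Å at the product end of the path and passes through H6-O3 measuring 1.18 Å at the transition state. The forecast of 1.30 Å for H6-O3 proved 0.12 Å too long. On the carbon side, the optimised structures have H6-C6 measuring 1.11 Å at the reactant end of the path and H6-C6 measuring 1.43 Å at the transition state. The sulfur-sulfur bond spans S5-S7 measuring 2.28 Å at the reactant end of the path and S5-S7 measuring 2.58 Å at the transition state. On that distance, the forecast of 2.65 Å for S5-S7 proved 0.07 Å too long, which counts as a hit.

For the electronic structure, charges are IAO charges and bond orders are Wiberg bond orders in the IAO basis, at B3LYP-D3(BJ)/def2-SVP. The saddle point carries a bond order of 0.50 for H6-O3 at the transition state and a bond order of 0.39 for H6-C6. The bond order of H6-C6 at the transition state, 0.39, and that of S5-S7, 0.43, are about the same. The same structure has a bond order of 1.38 for C6-S5 at the transition state beside a bond order of 1.08 for S7-O3. The sulfinyl sulfur shows S7 with a charge of 0.96 e at the reactant end of the path, then S7 with a charge of 0.69 e at the transition state. Its oxygen shows O3 with a charge of -0.78 e at the reactant end of the path, then O3 with a charge of -0.64 e at the transition state.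

How far has each bond come at the transition state? H6-O3 has made 59% of its change in bond order, and H6-C6 has made 60% of its change in bond order. At the transition state, H6-C6 and H6-O3 are about equally far along. S5-S7 has made 49% of its change in bond order at the transition state. On average the three forming and breaking bonds stand at 56% of their change in bond order, with a synchronicity of 0.94 at the transition state. Along the path H6-C6 and H6-O3 change together, and along the path the bonds change in one stage. The blind forecast that the transition state would be central holds: the transition state is central.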